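A: Start from the drawing. `C[C:8]1(C)[CH2:4][O:7][CH2:3][CH2:9]1` is a saturated five-membered ring with one oxygen. C8 is quaternary and carries two methyl groups. Its ring neighbours are C4 and C9. C4 bears H4 and is bonded to O7. O7 is bonded to the methylene C3, and C3 is bonded to the methylene C9.

B: And the products?

A: `[CH2:3]=[CH2:9]` from C3 and C9, and `C[CH:8](C)[CH:4]=[O:7]` from everything else. C8-H4 forms. C4-H4 breaks, O7-C3 breaks, C8-C9 breaks. C4-O7 rises to a double bond and C9-C3 rises to a double bond. The reacting atoms form a ring of six atoms at the transition state.

B: What would one expect from the structures alone?

A: The forecaster reasoned that a hydrogen shift between adjacent carbons should be comfortable only once the receiving carbon had become electron deficient. It reasoned that C8-C9 would stretch first, since this would build that deficiency at C8 and invite H4 across from C4. The forecaster expected the bond changes to be staggered, so that the path would show two stages around a single saddle. The saddle itself was expected to lie roughly midway. The forecaster argued that three sigma bonds would have to break with only weak compensation from the new pi bonds, and it expected a very high barrier.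

B: Then let us walk the path. What conventions apply?

A: For the energies, the level is B3LYP-D3(BJ)/def2-SVP in the gas phase and the energies are given in electronic energy, unless something else is named; a barrier is counted from the minimum at the reactant end of the path. For the bonds, the bond orders are of Wiberg's kind, in the IAO basis.

B: Where do the four sigma bonds stand near the reactant end?

A: Look at the two ring bonds and at H4 between C4 and C8: at 2% of the stretch of the path in which the bonds change the electronic energy at B3LYP-D3(BJ)/def2-SVP in the gas phase is 27.6 kcal/mol above the minimum at the reactant end of the path, with C8-H4 at 2.18 Å (bond order 0.00), C4-H4 at 1.11 Å (0.93), O7-C3 at 1.75 Å (0.85), C8-C9 at 1.76 Å (0.90).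

B: Next I would look again at the same four bonds around the middle of the stretch.

A: There, at 49% of that stretch the energy is 78.2 kcal/mol, with C8-H4 at 1.97 Å (bond order 0.06), C4-H4 at 1.13 Å (0.82), O7-C3 at 2.24 Å (0.40), C8-C9 at 2.27 Å (0.46).

B: Where is the saddle relative to that point?

A: The transition state comes at 67% of the stretch of the path in which the bonds change. On its character, the blind forecast that the transition state would be central holds: judged by how far the bond changes have come, the transition state is central.

B: And how do the ring bonds and the hydrogen transfer relate at the saddle?

A: O7-C3 and C8-C9 are about equally far along at the transition state, and at the transition state, C4-H4 is less advanced than C8-C9.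

B: Now the sequence along the whole path.

A: The blind forecast that C8-C9 would change before C4-H4 along the path holds: along the path C4-H4 lags behind C8-C9. For the other ring bond, along the path O7-C3 changes before C4-H4.

B: Does that sequence divide the path?

A: The blind forecast that the path would run in two stages does not hold: along the path the bonds change in one stage.

B: How high is the top?

A: The path passes over an 83.4 kcal/mol barrier in electronic energy above the minimum at the reactant end of the path at B3LYP-D3(BJ)/def2-SVP in the gas phase. A single-point energy on the same geometries yields an 89.8 kcal/mol barrier in electronic energy above the minimum at the reactant end of the path at ωB97M-V/def2-TZVP//B3LYP-D3(BJ)/def2-SVP in the gas phase.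

B: And the height set against what the structures suggested?

A: The blind forecast of 68.0 kcal/mol for the barrier in electronic energy above the minimum at the reactant end of the path at B3LYP-D3(BJ)/def2-SVP in the gas phase was 15.4 kcal/mol too low.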